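Look at the groups on the reacting atoms: a methyl group and a trifluoromethyl group sit at the two ends of one partner, and an aldehyde group sits next to the double bond of the other, in the reaction as drawn, `C[N-:7][N+:4]#[C:9]C(F)(F)F.O=C[CH:1]=[CH2:3]>>C[N:7]1[N:4]=[C:9](C(F)(F)F)[C@@H:1](C=O)[CH2:3]1`. The step drawn here, read from left to right, is a 1,3-dipolar cycloaddition of a nitrile imine to an alkene.

The left-hand molecule has N7, N4 and C9 as its backbone. N7 bears the methyl group and a formal negative charge. N4 bears a formal positive charge and has no substituent, only its two neighbours, N7 on one side and C9 on the other, with a triple bond to C9. C9 bears the trifluoromethyl group. The right-hand molecule is an alkene joined to an aldehyde. C1 bears the aldehyde group and one hydrogen, and C3, the other end of the double bond, is a methylene end with two hydrogens.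

Two bonds form. C9-C1 joins the carbon bearing the trifluoromethyl group to the carbon bearing the aldehyde group. N7-C3 joins the nitrogen bearing the methyl group to the methylene end. C1-C3 drops to a single bond, and C9-N4 drops to a double bond. At the transition state the reacting atoms form a ring of five atoms, and the aldehyde's carbonyl group is s-cis to the reacting C1-C3 double bond.

The product is a neutral five-membered ring holding N7, N4, C9, C1 and C3, with the formal charges gone. C1 is now a stereocentre, drawn with one configuration.

Counted from the complex of the two partners: electronic energies, gas phase, geometries from B3LYP-D3(BJ)/def2-SVP throughout. The two molecules first bind to a complex that lies 6.4 kcal/mol below them at B3LYP-D3(BJ)/def2-SVP; the saddle point lies above that complex and 1.3 kcal/mol below the separated molecules: hence the barriers here count from the complex. One caution: in a basis of this size each partner borrows the other's basis functions once the two are close, which lowers the complex and the transition state by a few kcal/mol against the separated molecules (basis-set superposition). 5.1 kcal/mol at B3LYP-D3(BJ)/def2-SVP, 7.5 kcal/mol at ωB97M-V/def2-TZVP: this step's barrier moves by +2.4 kcal/mol between the two. Of its class 285 steps are computed alike: for them that move has a median of +1.8 kcal/mol, and eight of ten lie between +0.5 kcal/mol and +3.1 kcal/mol: this step lies inside that span. The barrier at B3LYP-D3(BJ)/def2-SVP with the class's median added came within 1.3 kcal/mol of the barrier at ωB97M-V/def2-TZVP in eight of ten or more of these steps: allow for as much on a next step of the class. This step's own sum, 6.9 kcal/mol, misses its barrier at ωB97M-V/def2-TZVP by 0.6 kcal/mol: within the allowance; with nothing added the two barriers lie 2.4 kcal/mol apart; this step is itself among the 285 steps counted.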